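At the reactant end of the path, before any bond has started to change, the azide and the alkyne are two separate molecules. The reaction as drawn is `FC(F)(F)c1ccc([N:8]=[N+:5]=[N-:3])cc1.CO[C:7]#[C:1]C>>CO[c:7]1[n:3][n:5][n:8](-c2ccc(C(F)(F)F)cc2)[c:1]1C`. As drawn, from left to right, this step is a 1,3-dipolar cycloaddition of an azide to an alkyne.

The azide `[N-:3]=[N+:5]=[N:8]c1ccc(C(F)(F)F)cc1` is a benzene ring that carries a chain of three nitrogen atoms on one carbon and a trifluoromethyl group on the carbon para to it. In that chain N8 is bonded to the benzene ring, N5 is the central atom with a formal positive charge, and N3 is the terminal atom with a formal negative charge. Both links of the chain are drawn as double bonds. The alkyne `C[C:1]#[C:7]OC` has C7 and C1 joined by a triple bond. C7 carries a methoxy group through its oxygen, and C1 carries a methyl group. Neither alkyne carbon carries a hydrogen. Of the atoms that take part, C7 and C1 each bear one substituent, N8 bears the aryl group, and N3 and N5 bear none.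

Two bonds form in this step. N8-C1 forms between the nitrogen bearing the aryl group and the carbon bearing the methyl group. N3-C7 forms between the terminal nitrogen and the carbon bearing the methoxy group. N5 takes no bond to carbon and stays between N3 and N8. No bond breaks as drawn. C1-C7, a triple bond in the alkyne, and N5-N3, a double bond in the azide, both end up as bonds of the new ring. The product `CO[c:7]1[n:3][n:5][n:8](-c2ccc(C(F)(F)F)cc2)[c:1]1C` holds a five-membered ring of three nitrogen atoms and two carbon atoms, and it carries no formal charges. Around that ring the atoms run C7, N3, N5, N8, C1 and back to C7. The methoxy group remains on C7, the methyl group on C1 and the aryl group on N8. The nitrogen bearing the aryl group is thus adjacent to the carbon bearing the methyl group, and the carbon bearing the methoxy group is adjacent to the unsubstituted N3. The trifluoromethyl group remains para on the benzene ring.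

At B3LYP-D3(BJ)/def2-SVP in the gas phase: electronic energies, counted from the complex of the two partners; a bond's progress is the share made of its change in Wiberg bond order between the path's two ends. 22.7 kcal/mol up to the saddle point, -71.2 kcal/mol from end to end of the path. At the saddle point N8-C1 measures 2.33 Å (bond order 0.22) and N3-C7 measures 2.12 Å (bond order 0.31). At the saddle point the two forming bonds have come 21% of their way on the mean; its class, 145 steps computed alike, has a median of 22%, with eight of ten from 21% to 24%: this step lies at the lower edge of that span, within a point of its end. Halved at the median of their reaction energies, -66.6 kcal/mol, these steps show a median of 21% at the saddle points of the more downhill half and of 22% in the other half: within a point of each other: in this class the two halves do not part; this step is of the more downhill half. Its class beside two others computed alike, in the order of their median reaction energies; each gives that median and the median of how far the bonds have come at the saddle points: this step's own class, 145 steps: -66.6 kcal/mol, 22%; 97 steps of the kind a transfer of two hydrogens from an amine borane to a carbonyl group: -15.3 kcal/mol, 38%; 382 steps of the kind an azide-tetrazole ring closure: +0.9 kcal/mol, 36%. Eight of ten or more of the steps of this step's class keep within 2 points of its median; allow for as much on a next step of the class. At the more reliable ωB97M-V/def2-TZVP the median reaction energy for the azide-tetrazole ring closure would be about -5 kcal/mol in place of +0.9 kcal/mol, so over half of the steps counted for it are downhill, not uphill.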